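`C[CH:6]=[N+:1]=[N-:9].CS[C:4]#[C:2]C>>CS[C:4]1=[C:2](C)[C@@H:6](C)[N:1]=[N:9]1`

`CN(C)C(=O)[CH:6]=[N+:1]=[N-:9].CS[C:4]#[C:2]C>>CS[C:4]1=[C:2](C)[C@H:6](C(=O)N(C)C)[N:1]=[N:9]1`

The pair shown is made of two reactions of a single class: each time, from left to right as drawn, a 1,3-dipolar cycloaddition of a diazo compound to an alkyne.

Both reactions share their alkyne partner, in which the triple bond C2-C4 carries a methyl group at C2 and a methylsulfanyl group at C4. Both left-hand sides also share the diazo unit: C6 is doubly bonded to N1 and N1 doubly bonded to N9, with a positive formal charge on N1 and a negative one on N9. On the right-hand side of each reaction stands one molecule, built on a ring of five atoms, which run C6, N1, N9, C4 and C2 around the ring and bear no formal charges. Two bonds are new on that side, C6-C2 and N9-C4. The bond C6-N1 drops to a single bond, and C2-C4 is a double bond there in place of the triple bond. The one group that changes is the substituent on C6: a methyl group in the methyl member, and in the dimethylcarbamoyl member a dimethylcarbamoyl group bound through its carbonyl carbon. On each side it stands directly on C6, an atom whose bonds change: the diazo carbon on the left-hand side, and a ring carbon bonded to N1 and C2 on the right-hand side.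

Neither the kind of energy nor the medium changes: each number is an electronic reaction energy in the gas phase; both reaction energies are defined alike: the difference between the separate, relaxed molecules of the two sides, with the left-hand side subtracted; the same structures, those optimised at B3LYP-D3(BJ)/def2-SVP, are used at both levels; reaction energies are ranked with their signs, the more negative being the lower, and not ranked at 1.0 kcal/mol or less apart.

The reaction energies at B3LYP-D3(BJ)/def2-SVP are -55.9 kcal/mol (the methyl member) and -50.2 kcal/mol (the dimethylcarbamoyl member): a difference of 5.7 kcal/mol, and the methyl member lies lower.

For the reaction energy at ωB97M-V/def2-TZVP the calculation returns -58.5 kcal/mol for the methyl member and -50.7 kcal/mol for the dimethylcarbamoyl member; the two differ by 7.8 kcal/mol, with the methyl member the lower.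

The difference, the dimethylcarbamoyl member's reaction energy less the methyl member's, is itself a reaction energy: that of a formal exchange, the dimethylcarbamoyl member's reaction run forwards and the methyl member's run backwards.

Putting ωB97M-V/def2-TZVP in place of B3LYP-D3(BJ)/def2-SVP shifts the methyl member's reaction energy by -2.6 kcal/mol and the dimethylcarbamoyl member's by -0.5 kcal/mol; the difference between the two changes by 2.1 kcal/mol, from +5.7 kcal/mol to +7.8 kcal/mol.

Within the class (566 counted pairs from 491 reactions), signs aside, the median is 2.5 kcal/mol for a reaction energy's shift and 0.5 kcal/mol for a difference's change, and 1.4 kcal/mol bounds the change in eight pairs out of ten; a lower member is named at B3LYP-D3(BJ)/def2-SVP in 448 pairs; at ωB97M-V/def2-TZVP that member stays lower in 405, gives way in 11, and the call is too close in 32; this pair was itself counted for the class.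

Looking ahead to the next pair of this class, the difference at B3LYP-D3(BJ)/def2-SVP is kept as the estimate at ωB97M-V/def2-TZVP, with 1.4 kcal/mol either way covering eight cases out of ten; the ranking is kept in 405 of 448 ranked pairs; a difference changes by 0.5 kcal/mol in the median, a reaction energy on its own shifts by 2.5 kcal/mol: at least twice as much; agreement between the two settings is counted; the accuracy of either level is a separate matter.

This pair's own difference changes by 2.1 kcal/mol between the two settings, outside the rule's 1.4 kcal/mol; the ranking is the same both times: the methyl member lies lower at B3LYP-D3(BJ)/def2-SVP and at ωB97M-V/def2-TZVP.

How often such an estimate holds was counted on some computed cases of the class; for further cases it may hold less often.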